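Notes to self on one cycloaddition, for later: `N#C[C:6]#[N+:1][O-:4].CC(=O)/[CH:5]=[CH:8]/N(C)C>>CC(=O)[C@H:5]1[O:4][N:1]=[C:6](C#N)[C@@H:8]1N(C)C`.

Left partner first. C6 carries the cyano group and is triple-bonded to N1; N1 bears the formal positive charge, and O4, bonded to N1, bears the formal negative charge. That chain of three atoms, C6, N1 and O4, is a nitrile oxide, with the cyano group sitting right on its carbon end.

Now the right partner. Its reacting part is the double bond between C5 and C8, with one hydrogen on each carbon. C5 carries the acetyl group and C8 carries the dimethylamino group. The two alkene carbons bear different groups, so C6 and O4 can pair with them in two ways.

The drawn product settles the pairing: C6 is bonded to C8, the carbon with the dimethylamino group, and O4 is bonded to C5, the carbon with the acetyl group. Walking round the product gives C5, O4, N1, C6, C8 and back to C5, a ring of five atoms. The formal charges on N1 and O4 are gone in the product. The cyano, acetyl and dimethylamino groups come through as drawn, each on its original carbon, and C5 and C8 are stereocentres as drawn.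

One saddle point joins the two sides. In the transition state the acetyl carbonyl group is s-cis to the reacting C5-C8 double bond, and the reacting atoms form a ring of five atoms.

How high is the barrier to this step?

Each number in a solvent rests on single points at the gas-phase geometries, in electronic energy at B3LYP-D3(BJ)/def2-SVP, and is set against the gas phase; the barrier is counted from the complex of the two partners; up to 0.5 kcal/mol counts as about the same.

The calculation gives this step a barrier of 21.9 kcal/mol in the gas phase.

For acetonitrile, the conductor-like model lowers the barrier by 2.4 kcal/mol; SMD lowers it by 2.1 kcal/mol.

For toluene, the conductor-like model lowers the barrier by 1.3 kcal/mol; SMD raises it by 0.1 kcal/mol: the second counts as about the same as in the gas phase.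

Of the two solvents in the conductor-like model, acetonitrile gives the lower barrier, by 1.1 kcal/mol.

The charges are IAO charges.

The labelled atoms are C6, N1 and O4 of the nitrile oxide and C5 and C8 of the carbon-carbon double bond; C6-C8 and O4-C5 form, C6-N1 drops to a double bond, and C8-C5 drops to a single bond.

Signs aside, the labelled atoms bear 0.32 e less charge at the transition state than at the reactant end of the path.

Of every 100 steps computed alike whose labelled atoms bear over 0.10 e less charge, signs aside, at the transition state, acetonitrile in the conductor-like model lowers the barrier in 31, leaves it about the same in 36 and raises it in 33: this step is one of the 31 with the lower barrier; in SMD acetonitrile lowers this step's barrier.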